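`CO[C:2](=[O:7])[CH2:8][Si:5](C)(C)C>>CO[C:2]([O:7][Si:5](C)(C)C)=[CH2:8]`

`C[Si:5](C)(C)[CH2:8][C:2](C1CC1)=[O:7]>>C[Si:5](C)(C)[O:7][C:2](C1CC1)=[CH2:8]`

As drawn, from left to right, either reaction is a 1,3-shift of a silyl group from carbon to oxygen.

The single change between the two structures is the group on C2: the methoxy member carries a methoxy group there, the cyclopropyl member a cyclopropyl group. The cyclopropyl group is a three-membered carbon ring, attached through one of its ring atoms. In each reactant, C2 and O7 make up a carbonyl group, and the neighbouring methylene carbon C8 bears a trimethylsilyl group through Si5. The reactant of the methoxy member is a methyl ester, and that of the cyclopropyl member is a ketone. In both reactions, the new bond Si5-O7 forms and Si5-C8 breaks, while C8-C2 rises to a double bond and C2-O7 drops to a single bond. The changed group stands next to O7 and C8, the two atoms that exchange the silicon, and its own bond to C2 stays intact. C2 keeps the same three neighbours from reactant to product. The product of the methoxy member is a silyl ketene acetal, with the methoxy group and the trimethylsilyloxy group on C2 and a terminal methylene at C8. The product of the cyclopropyl member is a silyl enol ether, with the cyclopropyl group and the trimethylsilyloxy group on C2 and the same terminal methylene.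

Both kinds of energy are asked on one set of geometries, optimised at B3LYP-D3(BJ)/def2-SVP, with the harmonic frequencies from there; at 1.0 kcal/mol or less a gap counts as too close to call; both members' barriers are counted from the reactant at its lowest located minimum; the barriers are told at B3LYP-D3(BJ)/def2-SVP, in the gas phase, all of them; a free energy here means 298.15 K and an ideal gas at 1 atm for every molecule.

In electronic energy, the methoxy member has a barrier of 40.7 kcal/mol and the cyclopropyl member one of 34.1 kcal/mol; between the two lies a gap of 6.6 kcal/mol, the cyclopropyl member being the lower.

In free energy the calculation gives 40.5 kcal/mol for the methoxy member and 34.3 kcal/mol for the cyclopropyl member; between the two lies a gap of 6.2 kcal/mol, the cyclopropyl member being the lower.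

From electronic energy to free energy the methoxy member's barrier moves by -0.2 kcal/mol and the cyclopropyl member's by +0.2 kcal/mol; with its sign, as the cyclopropyl member's barrier less the methoxy member's, the gap reads -6.6 kcal/mol and then -6.2 kcal/mol: a move of 0.4 kcal/mol.

For the 196 pairs counted in this class, which 185 reactions make up, the sizes of the moves have these medians: 0.4 kcal/mol for a barrier, 0.5 kcal/mol for a gap; for eight of ten gaps the move is 0.9 kcal/mol or less; where the gap is called in electronic energy, in 127 pairs, the order holds in free energy in 105, turns in none and is too close to call in 22; this pair is one of those counted.

When a further pair of the class is taken up, what the gap is in electronic energy serves as the estimate in free energy, and 0.9 kcal/mol is what eight of ten keep within; against a gap's 0.5 kcal/mol, a barrier's own median move is 0.4 kcal/mol: no more; how true the harmonic treatment is lies outside these numbers.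

With 0.4 kcal/mol, the move of this pair's gap lies within the 0.9 kcal/mol that eight of ten keep; and the order stands: the lower barrier is the cyclopropyl member's in electronic energy and in free energy.

How often such an estimate holds was counted on some computed cases of the class; for further cases it may hold less often.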